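Read the groups off the drawing, `C[c:9]1[n:3][n:4](C(F)(F)F)[c:2](=O)[o:8]1>>C[C:9]#[N+:3][N-:4]C(F)(F)F.O=[C:2]=[O:8]`: a methyl group sits on C9, a trifluoromethyl group sits on N4, and a carbonyl oxygen sits on C2.

The step drawn here, read from left to right, is a loss of carbon dioxide from a 1,3,4-oxadiazol-2(3H)-one to a nitrile imine.

What does the reactant look like? It is a single five-membered ring. Going round it, you meet C9, N3, N4, C2 and O8, and O8 closes back onto C9. N3 and O8 carry no substituent: each is a bare ring atom with two ring neighbours. C2 lies between N4 and O8 and also bears the carbonyl oxygen, so you count three heteroatoms around that one carbon.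

Which bonds have to change? Compare the two sides and you find two bonds that break, both in the ring: C9-O8 and N4-C2. These two cuts lift C2 and O8 out of the ring as one unit, with the carbonyl oxygen still on C2. Do any two atoms become newly joined? No, the step creates no new connection. The other changes are changes of order. C2-O8 rises to a double bond, which gives C2 a double bond to each of its two oxygens. C9-N3 appears as a triple bond on the product side.

What about the substituents? Neither is touched: the methyl group stays on C9 and the trifluoromethyl group stays on N4. N3 and N4 also stay joined to each other. What is new in the open chain is its pair of formal charges, plus on N3 and minus on N4.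

Barriers from the reactant at its lowest located minimum, in electronic energy, in the gas phase, on geometries optimised at B3LYP-D3(BJ)/def2-SVP.

+0.1 kcal/mol: by so much this step's barrier moves from B3LYP/def2-SVP, 50.1 kcal/mol, to B3LYP-D3(BJ)/def2-SVP, 50.2 kcal/mol.

In its class, 35 steps computed alike, the same change comes to +0.1 kcal/mol in the median and to between -0.1 kcal/mol and +0.2 kcal/mol in eight of ten: this step lies inside that span.

Between B3LYP/def2-SVP and B3LYP-D3(BJ)/def2-SVP the class's median move is small, +0.1 kcal/mol: on a next step of this class computed alike it is the allowance that counts: 0.2 kcal/mol around the barrier at B3LYP/def2-SVP with the median added, as in eight of ten or more of these steps.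

For this step the sum is 50.2 kcal/mol and the barrier at B3LYP-D3(BJ)/def2-SVP 50.2 kcal/mol: 0.0 kcal/mol apart, within the allowance.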